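`O=[C:1]1[N:6](O)[CH2:2][CH2:8]1`

Study notes on one ring-breaking step, structures before anything else. C1 is a carbonyl carbon: it bears a doubly bonded oxygen and has single bonds to N6 and C8. N6 is the ring nitrogen and bears a hydroxyl group, with further single bonds to C1 and C2. C2 and C8 are methylene carbons, each with two hydrogens. C2 stands between N6 and C8, and C8 stands between C2 and C1. The reactant `O=[C:1]1[CH2:8][CH2:2][N:6]1O` is therefore a four-membered lactam with a hydroxyl group on its nitrogen, and its ring runs C1, N6, C2, C8 and back to C1. The step as drawn is `O=[C:1]1[N:6](O)[CH2:2][CH2:8]1>>O[N:6]=[CH2:2].O=[C:1]=[CH2:8]`. Its class: steps of two public data sets, computed anew, in which bonds between the same elements form, break and change their order in the same pattern.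

One molecule goes in and two come out. Two ring bonds break, C2-C8 and N6-C1, and these are opposite edges of the ring. The other two edges stay in place: C8-C1 rises to a double bond, and C2-N6 rises to a double bond. At the saddle point, C1, N6, C2 and C8 form a ring of four atoms. No atom passes from one fragment to the other, and every hydrogen stays on the atom that bore it in the lactam. One product is the oxime `[CH2:2]=[N:6]O`, in which C2 is a methylene end double-bonded to N6, and N6 bears the hydroxyl group. The other is ketene, `[CH2:8]=[C:1]=O`, in which C8 is a methylene end double-bonded to C1, and C1 bears two double bonds, one to C8 and one to oxygen.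

Electronic energies in the gas phase, barriers from the minimum at the reactant end of the path; both levels on geometries from B3LYP-D3(BJ)/def2-SVP. Between M06-2X/def2-TZVP and ωB97M-V/def2-TZVP this step's barrier moves by +0.6 kcal/mol: from 64.8 kcal/mol to 65.4 kcal/mol. Its class, 85 steps computed alike, has a median of +0.6 kcal/mol for that change, with eight of ten from -0.3 kcal/mol to +1.7 kcal/mol: this step lies inside that span. The barrier at M06-2X/def2-TZVP with the class's median added came within 1.1 kcal/mol of the barrier at ωB97M-V/def2-TZVP in eight of ten or more of these steps: allow for as much on a next step of the class. For this step too the sum came within the allowance: 65.4 kcal/mol, 0.0 kcal/mol from its barrier at ωB97M-V/def2-TZVP; without the median added the miss is 0.6 kcal/mol; this step is itself among the 85 steps counted.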